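`CC(c1c(cccc1)O[CH2:3][C:5](=[O:4])[NH:1][c:2]1[cH:7]cc(O)nc1)(C)C`

C5 carries the carbonyl oxygen O4 and the methylene C3. C3 leads through an ether oxygen to a phenyl ring, and a tert-butyl group sits on the ring carbon beside that oxygen. N1 carries H1 and C2, a carbon of a pyridine ring. C7 is the ring carbon beside C2, and it bears a hydrogen. The hydroxyl group sits on a ring carbon bonded to the ring nitrogen. I see all of it here: `CC(c1c(cccc1)O[CH2:3][C:5](=[O:4])[NH:1][c:2]1[cH:7]cc(O)nc1)(C)C`. The moving part is C5-N1, and I call it the axis. No bond forms or breaks: this is a turn about the carbon-nitrogen bond in an N-aryl amide. I note my method at the outset. Energies and coordinates rest on OrbMol v2, a neural network potential.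

The forecaster saw the structures, the kind of step and a remark on the starting form, and no number. It took the start for the usual amide form, with the ring carbon C2 on the carbonyl side and H1 pointing toward the ether oxygen, and reasoned that the nitrogen lone pair fed the carbonyl and gave the axis partial double-bond character. Turning the axis, it argued, broke that overlap, pyramidalised the nitrogen and stretched the axis toward a single bond. It then began from a simple secondary alkyl amide and took the barrier down, because the aryl group on N1 already competed for the lone pair and the somewhat electron-poor pyridine-type ring added to that competition, with the hydroxyl partly offsetting it. It pushed the barrier back up for the electronegative oxygen on C3, which made the carbonyl carbon more demanding of nitrogen donation, and above all for the contact between H1 and the ether oxygen, which rotation lost. It judged the tert-butyl phenyl group too remote to matter beyond a small dispersion effect, and then it committed to a figure.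

Now I open the calculation. OrbMol v2 was fitted to ωB97M-V in def2-TZVPD. I want the atoms first and the energy after. C2 and H1 trade places: C2 is on the side of O4 before the turn, H1 after the turn. The dihedral angle O4-C5-N1-H1 is about 175° before the turn, 66° in the transition state and about 0° after the turn. The dihedral angle O4-C5-N1-C2 reads -61° at the saddle, against about 0° before the turn and about 180° after the turn. At the transition state C2 and H1 straddle the carbonyl plane and lean toward O4. I go on to the bonds. C5-N1 is 1.37 Å before the turn, 1.45 Å at the transition state and 1.37 Å after the turn. For the axis at the saddle point the forecast came to 1.44 Å, 0.01 Å too short. I watch the nitrogen next. Before the turn the total of the bond angles around N1 is 360°, at the saddle point about 335°, after the turn 360°. The carbonyl carbon gets a look too. C5-O4 moves from 1.21 Å before the turn to 1.19 Å at the saddle point and to 1.21 Å after the turn. C5-C3 runs from 1.53 Å through 1.51 Å at the saddle point to 1.53 Å. My next stop is the pyridine ring. The group joined through N1-C2 turns as well. The departure from flat about N1-C2 reads about 25° at the saddle point, against about 10° before the turn and about 75° after the turn.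

I come to the energy last. Gas-phase electronic energy is meant, counted from the starting form. I read off a 15.2 kcal/mol barrier. The path was followed from a single initial conformer. The guess of 16.5 kcal/mol for the barrier was 1.3 kcal/mol too high. End minus start comes to 0.3 kcal/mol, and the two count as level. I add a last limit. Just one of the two ways over the top was followed.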